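If someone asks me how high the barrier of this step is, which number do I give?

Let us look at the drawing first: `[CH:6]#[N+:8][CH2-:4].CC(=O)O[CH:5]=[CH2:9]>>CC(=O)O[C@@H:5]1[CH2:4][N:8]=[CH:6][CH2:9]1`. The ester group sits on C5 through its oxygen, while C9 at the other end of that double bond bears only hydrogens. In the other partner, N8 carries the positive formal charge and holds C6 by a triple bond. C4 is a methylene end with the negative formal charge. Two bonds must form, C6-C9 and C4-C5, while C9-C5 drops to a single bond and C6-N8 drops to a double bond. The product holds a five-membered ring.

The step drawn here, read from left to right, is a 1,3-dipolar cycloaddition of a nitrile ylide to an alkene.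

From the structures alone, the forecaster reasoned that this dipole should need little distortion on the way to the saddle point. It reasoned that the ylide is the electron-rich partner and that donation from the ester oxygen should make the pairing less favourable. It expected a further cost from joining C4 to the oxygen-bearing C5. The forecaster concluded that the barrier should sit somewhat above that of a bare alkene. For the overall change, the forecaster reasoned that trading pi bonds for new carbon-carbon bonds and quenching the formal charges should make the step strongly downhill. It expected the ester to alter this only slightly.

One convention comes first. What follows is electronic energy at ωB97M-V/def2-TZVP on geometries from B3LYP-D3(BJ)/def2-SVP in the gas phase, with each barrier counted from the separated molecules, wherever nothing else is named. The calculation finds a barrier that comes to 7.4 kcal/mol above the separated molecules, in electronic energy at ωB97M-V/def2-TZVP//B3LYP-D3(BJ)/def2-SVP in the gas phase. As for this climb, the blind forecast of 10.0 kcal/mol for the barrier in electronic energy above the separated molecules at ωB97M-V/def2-TZVP//B3LYP-D3(BJ)/def2-SVP in the gas phase was 2.6 kcal/mol too high.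

Now let us change the kind of energy, one term at a time. Zero-point energy is the vibrational energy that a molecule keeps even at absolute zero. Including it brings a barrier that comes to 8.9 kcal/mol above the separated molecules, in electronic energy with zero-point energy at ωB97M-V/def2-TZVP//B3LYP-D3(BJ)/def2-SVP in the gas phase. The next kind of energy brings a barrier that comes to 8.2 kcal/mol above the separated molecules, in enthalpy at ωB97M-V/def2-TZVP//B3LYP-D3(BJ)/def2-SVP in the gas phase. Moving on, the step shows a barrier that comes to 20.6 kcal/mol above the separated molecules, in free energy (harmonic, 1 atm) at ωB97M-V/def2-TZVP//B3LYP-D3(BJ)/def2-SVP in the gas phase. A change in the treatment of the low modes leaves a barrier that comes to 21.1 kcal/mol above the separated molecules, in free energy (low modes after Grimme, 1 atm) at ωB97M-V/def2-TZVP//B3LYP-D3(BJ)/def2-SVP in the gas phase. A change of standard state, with the harmonic modes again, brings a barrier that comes to 18.7 kcal/mol above the separated molecules, in free energy (harmonic, 1 M) at ωB97M-V/def2-TZVP//B3LYP-D3(BJ)/def2-SVP in the gas phase. With both changes in place, the step shows a barrier that comes to 19.2 kcal/mol above the separated molecules, in free energy (low modes after Grimme, 1 M) at ωB97M-V/def2-TZVP//B3LYP-D3(BJ)/def2-SVP in the gas phase.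

Next, keep the geometries and vary the level: the barrier in electronic energy above the separated molecules in the gas phase, always with the saddle point and the minima on both sides as optimised at B3LYP-D3(BJ)/def2-SVP, comes to 4.8 kcal/mol at B3LYP-D3(BJ)/def2-SVP, 9.2 kcal/mol at B3LYP/6-31G(d), 3.3 kcal/mol at B3LYP-D3(BJ)/6-31G(d), 4.6 kcal/mol at M06-2X/6-31G(d) and 7.4 kcal/mol at ωB97M-V/def2-TZVP. Set beside the geometry's own level, in electronic energy in the gas phase, the change from B3LYP-D3(BJ)/def2-SVP to B3LYP/6-31G(d)//B3LYP-D3(BJ)/def2-SVP raises the barrier, counted from the separated molecules, by 4.4 kcal/mol. In the same comparison, in electronic energy in the gas phase, the change from B3LYP-D3(BJ)/def2-SVP to B3LYP-D3(BJ)/6-31G(d)//B3LYP-D3(BJ)/def2-SVP lowers the barrier, counted from the separated molecules, by 1.5 kcal/mol. For the remaining functional, in electronic energy in the gas phase, the change from B3LYP-D3(BJ)/def2-SVP to M06-2X/6-31G(d)//B3LYP-D3(BJ)/def2-SVP moves the barrier, counted from the separated molecules, by 0.2 kcal/mol: the two values count as about the same.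

Solvent comes last. At B3LYP-D3(BJ)/def2-SVP, in electronic energy, a conductor-like polarizable continuum model of acetonitrile in place of the gas phase raises the barrier, counted from the separated molecules, by 1.9 kcal/mol. With the second treatment of that solvent, at B3LYP-D3(BJ)/def2-SVP, in electronic energy, the SMD (solvation model based on density) continuum model of acetonitrile in place of the gas phase raises the barrier, counted from the separated molecules, by 1.2 kcal/mol. For the other solvent, at B3LYP-D3(BJ)/def2-SVP, in electronic energy, the SMD (solvation model based on density) continuum model of toluene in place of the gas phase moves the barrier, counted from the separated molecules, by 0.4 kcal/mol: the two values count as about the same.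

Where does the step lead? The step has a -72.8 kcal/mol reaction energy between the minima at the two ends of the path, in electronic energy at ωB97M-V/def2-TZVP//B3LYP-D3(BJ)/def2-SVP in the gas phase. The path shows a -64.2 kcal/mol reaction energy between the minima at the two ends of the path, in electronic energy at B3LYP-D3(BJ)/def2-SVP in the gas phase. The step also has a -78.0 kcal/mol reaction energy between the separate, relaxed molecules of the two sides, in electronic energy at ωB97M-V/def2-TZVP//B3LYP-D3(BJ)/def2-SVP in the gas phase. The blind forecast of -63.0 kcal/mol for the reaction energy in electronic energy between the separate, relaxed molecules of the two sides at ωB97M-V/def2-TZVP//B3LYP-D3(BJ)/def2-SVP in the gas phase was 15.0 kcal/mol too high.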